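`[NH:6]1[CH2:7][CH2:5][O:4][C@H:9]([C@@H:8]1[c:2]1n(ncc1)C)[O:3]c1cc(F)c(S(=O)(=O)Nc2ncns2)cc1F`

I start with the neighbours. On C8 sits a methylpyrazole, bonded through its ring carbon C2. On C9 sits an aryl ether, bonded through O3. That aryl ring carries fluorines and a sulfonamide, and the sulfonamide nitrogen bears a thiadiazole. All of this hangs on the ring I care about.

`[NH:6]1[CH2:7][CH2:5][O:4][C@H:9]([C@@H:8]1[c:2]1n(ncc1)C)[O:3]c1cc(F)c(S(=O)(=O)Nc2ncns2)cc1F`

No bond forms or breaks: this is a morpholine ring moving out of its chair. I trace the moving part: C8-C9-O4-C5-C7-N6. C5 and C7 carry only hydrogens. N6 carries H6. C9 holds O4 of the ring and O3 of the ether. C8 holds N6 and the pyrazole. The drawing fixes the configuration at C8 and at C9. Neither centre can change here, and I keep that in mind as I follow the ring.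

Both energies and geometries were taken from a neural network potential named OrbMol v2. Now I put my questions. Where do the pyrazole, the aryl ether and H6 point in the starting chair: axial or equatorial? I look at the answer. C2 on C8 is axial, O3 on C9 is axial and H6 on N6 is axial in the starting chair. A chair with an axial group need not be the lower of the ring's two chairs.

Next question. What shape does the ring reach when the step ends? The two minima are a chair and a twist-boat.

What happens at N6 along the way? Does its bonding geometry change much? The total of the bond angles around N6 is about 330° in the chair, 329° at the top of the barrier and about 335° in the twist-boat.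

And how deep is the fold of the ring at each point? The total pucker of the ring reads 0.54 Å at the top of the barrier, against 0.51 Å in the chair and 0.69 Å in the twist-boat.

The potential stands in for ωB97M-V in def2-TZVPD. I turn to the last question: what does the step cost?

Counting starts at the starting form, in gas-phase electronic energy, unless said otherwise. The ring needs a climb of 7.9 kcal/mol in electronic energy to the saddle point, and I also write down a barrier of 7.6 kcal/mol in free energy at 298 K, low modes after Grimme.

The path was traced from one starting conformer. The step ends 4.9 kcal/mol above its start in electronic energy. In free energy at 298 K, end minus start is 4.7 kcal/mol. From the twist-boat I note a return barrier of 3.0 kcal/mol in electronic energy.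

The inverted chair lies beyond this step and was not computed.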